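`C[C@H:7]1[CH2:8][N:6](C)[C:4]1=O`

The bonds to be made and broken in this step all lie among four labelled atoms, C4, N6, C7 and C8, in `C[C@H:7]1[CH2:8][N:6](C)[C:4]1=O>>C[CH:7]=[CH2:8].C[N:6]=[C:4]=O`. As drawn, from left to right, this step is a [2+2] cycloreversion of a beta-lactam to an alkene and an isocyanate. The reactant is a single molecule built on a four-membered ring, whose members in order are C4, N6, C8 and C7. C4 is the carbonyl carbon of the lactam: it carries an exocyclic oxygen by a double bond and has N6 and C7 as its ring neighbours. N6 is the amide nitrogen, and beyond the ring it carries a methyl group, which leaves it with no hydrogen. C8 is a methylene group between N6 and C7. C7 carries a methyl group and one hydrogen, and it is the one stereocentre drawn in the reactant. The ring therefore has two substituents apart from the carbonyl oxygen, one on nitrogen and one on carbon. Two ring bonds break, C7-C4 and C8-N6, and these stand opposite each other in the ring, sharing no atom. The other two ring bonds, C7-C8 and N6-C4, likewise share no atom. C7-C8 rises to a double bond, and N6-C4 rises to a double bond. No pair of atoms is joined in the products that is not already joined in the reactant. The one molecule gives two: propene, with its new double bond between C7 and C8 and the methyl group on C7, and methyl isocyanate, in which C4 bears double bonds to N6 and to oxygen, and N6 keeps its methyl group. C7 is no longer a stereocentre. B3LYP-D3(BJ)/def2-SVP for energies, geometries and harmonic frequencies alike, an ideal gas at 298.15 K and 1 atm; in this class one molecule passes through the saddle point, and barriers count from the reactant at its lowest located minimum. The Gibbs free energy of activation is the electronic barrier plus the changes in zero-point energy and thermal enthalpy, plus the entropy term, which is minus the temperature times the change in entropy. In electronic energy 58.1 kcal/mol, in free energy 54.7 kcal/mol: this reaction's correction comes to -3.4 kcal/mol. The entropy term alone comes to -0.6 kcal/mol: a single molecule keeps its translation and nearly all its rotation on the way to the saddle point. In the 43 reactions counted for this class the median correction is -3.8 kcal/mol, four in five from -4.8 kcal/mol to -2.3 kcal/mol; here it lies inside that range. For a further reaction of the class: its electronic barrier less 3.8 kcal/mol, margin 1.5 kcal/mol: enough in at least four of five counted reactions. Here: 54.3 kcal/mol with the median correction, 54.7 kcal/mol by the calculation: 0.4 kcal/mol apart, inside the margin.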